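Here is the step, and you begin by reading the groups at its reacting atoms: `Clc1cccc([C:3]#[C:4][CH2:8][O:5][CH:7]=[CH2:1])c1>>Clc1cccc([C:3]([CH2:1][CH:7]=[O:5])=[C:4]=[CH2:8])c1`. As drawn, from left to right, this step is a propargyl Claisen-type [3,3]-sigmatropic rearrangement to an allene. What sits on C3? An aryl ring with chlorine meta to the alkyne, and C3 is one end of that alkyne, with C4 at the other. What hangs on C4? The methylene carbon C8, which carries the ether oxygen O5. On the other side of O5 you find a vinyl group: C7 bears one hydrogen, and C1 is its methylene end. The molecule on the left is therefore an ether, joining a vinyl group to a propargyl group that carries the aryl ring. What stands on the right? One molecule with an aldehyde and an allene: C7 is the aldehyde carbon, O5 is its oxygen, and C3, C4 and C8 make up the allene, with C8 as its methylene end. Which bond is new? C1-C3 forms, and C3 carries the aryl ring, C4 and the methylene carbon C1. Which bond is gone? O5-C8 breaks. You can read further changes from the drawing: C7-O5 rises to a double bond, C1-C7 drops to a single bond, C8-C4 rises to a double bond, and C4-C3, a triple bond in the reactant, is a double bond in the product. The comparison is of electronic energies in the gas phase; each reaction energy is taken between the reactant and the product, each at its lowest located minimum; both levels are run on one set of geometries, from B3LYP-D3(BJ)/def2-SVP. This step's reaction energy reads -17.4 kcal/mol at M06-2X/def2-TZVP and -20.6 kcal/mol at ωB97M-V/def2-TZVP; the shift is -3.2 kcal/mol. In this class, with 197 steps counted, the same change of level shifts the reaction energy by -3.1 kcal/mol in the median, by -3.8 kcal/mol to -2.7 kcal/mol in eight of ten; this step, one of those counted, lies inside that span. On a further step of the class, the reaction energy at ωB97M-V/def2-TZVP is estimated as the one at M06-2X/def2-TZVP less 3.1 kcal/mol, give or take 0.7 kcal/mol (how far the span above reaches from its median); what the margin covers is the shift's spread among the counted steps, not the error of either level. For this step the rule yields -17.4 kcal/mol less 3.1 kcal/mol, that is -20.5 kcal/mol, against -20.6 kcal/mol at ωB97M-V/def2-TZVP; 0.1 kcal/mol apart, inside the margin.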